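`[SH-:9].CC(C)[CH2:7][N+:5](C)(C)C`

Notes to self on the displacement at C7. Two bonds matter: S9-C7 forms and C7-N5 breaks. Nothing else in the drawn structures changes its connectivity.

The whole reaction is `[SH-:9].CC(C)[CH2:7][N+:5](C)(C)C>>CC(C)[CH2:7][SH:9].C[N:5](C)C`. The sulfur partner is `[SH-:9]`, an anion with one hydrogen on S9. The carbon partner is `CC(C)[CH2:7][N+:5](C)(C)C`, a cation in which N5 carries three methyl groups and the methylene C7. C7 in turn is bonded to a carbon that holds two methyl groups. The products are both neutral: `CC(C)[CH2:7][SH:9]`, with S9 now on C7, and `C[N:5](C)C`, the free amine built around N5. So the formal charges cancel in the course of the step, and C7 trades one neighbour for another.

Questions I want answered as I walk along the path. Does it run through an intermediate or go in one go? Where on the stretch of bond changes does the transition state lie? How high is the barrier? And where do the two distances at C7 stand near each end of the stretch?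

Conventions, so that I do not mix things up later: bond orders are Wiberg bond orders in the IAO basis and charges are IAO charges. For the energies, unless something else is named, an energy here is an electronic energy at B3LYP-D3(BJ)/ma-def2-SVP (with p functions on hydrogen) in a conductor-like polarizable continuum model of acetonitrile, and a barrier is counted from the complex of the two partners; the geometries were optimised in that medium too.

On the shape of the profile, the path runs in one stage.

Now from the reactant end. The thing to look at is C7 and its two partners, S9 on one side and N5 on the other. In the optimised path, at 24% of the stretch of the path in which the bonds change the electronic energy at B3LYP-D3(BJ)/ma-def2-SVP (with p functions on hydrogen) in a conductor-like polarizable continuum model of acetonitrile is 22.5 kcal/mol above the complex of the two partners, with S9-C7 at 2.80 Å (bond order 0.14), C7-N5 at 1.87 Å (0.67).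

Next stop is the top. As for its place, the transition state lies at 49% of the stretch of the path in which the bonds change. By the bond changes themselves, judged by how far the bond changes have come, the transition state is central. Each bond also has its own midpoint marker. For the sulfur side, S9-C7 reaches half of its change at 54% of the stretch of the path in which the bonds change. For the nitrogen side, C7-N5 reaches half of its change at 42% of that stretch.

How high is the top? The calculation gives a 28.2 kcal/mol barrier in electronic energy above the complex of the two partners at B3LYP-D3(BJ)/ma-def2-SVP (with p functions on hydrogen) in a conductor-like polarizable continuum model of acetonitrile. A single-point energy on the same geometries yields a 32.7 kcal/mol barrier in electronic energy above the complex of the two partners at ωB97M-V/def2-TZVP//B3LYP-D3(BJ)/ma-def2-SVP (with p functions on hydrogen) in a conductor-like polarizable continuum model of acetonitrile.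

Last, the product end of the stretch. Look again at the same two distances around C7, and at where the energy stands relative to the starting complex. There, at 99% of the stretch of the path in which the bonds change the electronic energy at B3LYP-D3(BJ)/ma-def2-SVP (with p functions on hydrogen) in a conductor-like polarizable continuum model of acetonitrile is 10.8 kcal/mol above the complex of the two partners, with S9-C7 at 2.03 Å (bond order 0.92), C7-N5 at 2.65 Å (0.03).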